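Here is the step on the board, and you start from the groups at its reacting atoms: `C=C/[CH:4]=[N+:5](/C)[O-:2].FC(F)[C:6]#[CH:8]>>C=C[C@H:4]1[N:5](C)[O:2][CH:8]=[C:6]1C(F)F`. The step drawn here, read from left to right, is a 1,3-dipolar cycloaddition of a nitrone to an alkyne. What sits on the nitrone? C4 carries one hydrogen and a vinyl group, N5 carries a methyl group and a formal positive charge, and O2 carries a formal negative charge. And on the alkyne? C6 bears a difluoromethyl group, and C8 is the terminal carbon with its one hydrogen. Now look across the arrow: what do you find there? You find one molecule, a five-membered ring with no formal charges. Two bonds are new, C4-C6 and O2-C8. Which bonds are gone? No pair of atoms loses its bond altogether. The double bond C4-N5 of the nitrone drops to a single bond, and the triple bond C6-C8 of the alkyne appears as a double bond in the ring. What has become of C4? It is a ring carbon with four different neighbours, namely hydrogen, the vinyl group, N5 and C6, and you see it drawn with one configuration. By reaction energy is meant the difference between the separate, relaxed molecules of the two sides; electronic energies in the gas phase are used throughout; one set of geometries, optimised at B3LYP-D3(BJ)/def2-SVP, serves both levels. From B3LYP/def2-SVP to B3LYP-D3(BJ)/def2-SVP this step's reaction energy goes from -42.6 kcal/mol to -49.0 kcal/mol, a shift of -6.4 kcal/mol. Over 416 counted steps of this class, the median shift is -6.9 kcal/mol, with eight of ten between -8.7 kcal/mol and -5.4 kcal/mol; among those counted, this step lies inside that span. For a further step of this class, its reaction energy at B3LYP/def2-SVP less 6.9 kcal/mol stands for the one at B3LYP-D3(BJ)/def2-SVP, usually to within 1.8 kcal/mol, as far as that span reaches from the median; that margin is on the change of level alone. On this step: -42.6 kcal/mol less 6.9 kcal/mol gives -49.5 kcal/mol; at B3LYP-D3(BJ)/def2-SVP the calculation gives -49.0 kcal/mol, a gap of 0.5 kcal/mol, inside the margin.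

How often such an estimate holds was counted on some computed cases of the class; for further cases it may hold less often.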